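`C[CH:5]=[C:6]=O.CC[CH:8]=[O:3]>>CC[C@H:8]1[C@H:5](C)[C:6](=O)[O:3]1`

`O=[C:6]=[CH:5]F.CC[CH:8]=[O:3]>>CC[C@@H:8]1[C@@H:5](F)[C:6](=O)[O:3]1`

One class holds both reactions shown: taken from left to right as drawn, either one is a [2+2] cycloaddition of a ketene with a carbonyl compound to a beta-lactone.

Same in both reactions: two separate molecules on the left-hand side, a ketene and the same aldehyde, and one molecule on the right-hand side, built around a four-membered ring. New on the right-hand side, for both: the bonds C5-C8 and C6-O3. C5-C6 drops to a single bond, and C8-O3 drops to a single bond, so those two double bonds are gone. Now the one change between the two: the group on C5, a methyl group in the methyl member and a fluorine atom in the fluoro member. Note for later: on the left-hand side that group is attached directly to C5, an atom whose bonds change, at the ketene carbon next to C6. On the right-hand side it is attached to that same C5, now a ring atom bonded to both C6 and C8.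

The four reaction energies are computed at B3LYP-D3(BJ)/def2-SVP for the gas phase; a reaction energy is, for both members, the difference between the separate, relaxed molecules of the two sides, left-hand side subtracted from right-hand side; two reaction energies within 1.0 kcal/mol of each other are too close to call; otherwise the more negative one is named as the lower; the same structures, optimised at B3LYP-D3(BJ)/def2-SVP, are used for both kinds of energy, and the harmonic frequencies come from that level; in the zero-point-corrected energy each molecule's electronic energy is raised by the zero-point energy of its harmonic vibrations.

Taken in electronic energy, the reaction energy is -33.3 kcal/mol in the methyl member's case and -43.5 kcal/mol in the fluoro member's: the fluoro member is lower in reaction energy by 10.2 kcal/mol.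

In the zero-point-corrected energy the reaction energy of the methyl member is -28.2 kcal/mol and that of the fluoro member -38.4 kcal/mol; the fluoro member's reaction energy is the lower of the two, by 10.2 kcal/mol.

Subtracting the methyl member's reaction energy from the fluoro member's gives the energy of a formal exchange: the fluoro member's reaction forwards, the methyl member's backwards.

The step from electronic energy to the zero-point-corrected energy changes the reaction energy of the methyl member by +5.1 kcal/mol and that of the fluoro member by +5.1 kcal/mol; the difference is -10.2 kcal/mol both times: unchanged to the tenth.

For this class the count runs over 461 pairs, which draw on 357 reactions: the median shift of a reaction energy is 4.8 kcal/mol in size, the median change of a difference 0.2 kcal/mol; eight in ten differences change by 0.4 kcal/mol or less; a lower member is named in electronic energy in 393 pairs; in the zero-point-corrected energy that member stays lower in 388, gives way in none, and the call is too close in 5; this pair was itself counted.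

In the case of one more pair from this class, the difference in the zero-point-corrected energy can be put equal to the one in electronic energy, a rule that is off by 0.4 kcal/mol or less eight times out of ten; in 388 of the 393 ranked pairs the lower member stays the same; for a single reaction energy the median shift is 4.8 kcal/mol, two times the difference's 0.2 kcal/mol or more; agreement between the two settings is counted; the accuracy of the harmonic treatment is a separate matter.

In this pair the difference is the same to the tenth at both settings, within the rule's 0.4 kcal/mol; and the fluoro member keeps the lower reaction energy from electronic energy to the zero-point-corrected energy.

How often such an estimate holds was counted on some computed cases of the class; for further cases it may hold less often.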